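The bonds to be made and broken stand in the reaction as drawn, `Fc1ccc(C[CH:2]=[O+:4][BH3-:3])cc1>>Fc1ccc(C[CH2:2][O:4][BH2:3])cc1`: H3-C2 forms and B3-H3 breaks.

The step drawn here, read from left to right, is a hydride shift from boron to carbon in the Lewis adduct of a borane and a carbonyl compound.

What is the reactant? It is a single molecule, the adduct of borane with an aldehyde. O4 is the carbonyl oxygen of that aldehyde, with a double bond to C2, a single bond to B3 and a formal positive charge. B3 carries three hydrogens, H3 among them, and a formal negative charge.

What else stands on C2? It bears one hydrogen and a methylene group. That methylene group links C2 to a benzene ring, and a fluorine sits on the ring para to the link.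

What does the product look like at the reacting atoms? C2 carries two hydrogens, one of them the former H3, and C2-O4 drops to a single bond. O4 is a neutral oxygen with two single bonds, one to C2 and one to B3. B3 has two hydrogens, three neighbours in all and no formal charge.

Each barrier stands above the reactant at its lowest located minimum; barriers are told in electronic energy, at B3LYP-D3(BJ)/def2-SVP; no structure was relaxed in a solvent model: each such model acts on the gas-phase geometries as they are.

The barrier of this step is 15.5 kcal/mol in the gas phase, 17.2 kcal/mol in a conductor-like polarizable continuum model of toluene, a shift of +1.7 kcal/mol with the change of medium.

In the class as counted, 257 steps, the same change of medium shifts the barrier by +1.5 kcal/mol in the median, and by +1.1 kcal/mol to +1.9 kcal/mol in eight of ten; this step is one of the counted; it lies within that span.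

Should a further step of the class come up, add 1.5 kcal/mol to the value in the gas phase, and the result estimates that step's barrier in the conductor-like model of toluene, plus or minus 0.4 kcal/mol, the span's greatest distance from the median; no error of a continuum model is in that margin, only the spread of the shift.

For the step at hand, 15.5 kcal/mol plus 1.5 kcal/mol gives 17.0 kcal/mol, beside 17.2 kcal/mol computed in the conductor-like model of toluene, and that leaves 0.2 kcal/mol, inside the margin; with nothing added the gap would be 1.7 kcal/mol.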